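Bonds to track in `FC(F)(F)c1cccc[n:6]1.C[C@:2]1(C(F)(F)F)[O:5][O:1]1>>FC(F)(F)c1cccc[n+:6]1[O-:5].C[C:2](C(F)(F)F)=[O:1]`: N6-O5 forms, while O5-O1 and O5-C2 break. The step drawn here, read from left to right, is an oxidation of a pyridine at nitrogen to its N-oxide by a dioxirane.

On the left, N6 is the ring nitrogen of the pyridine, and the trifluoromethyl group stands on the ring carbon next to it. C2, O5 and O1 make up a three-membered ring, and C2 also carries a methyl group and a trifluoromethyl group. On the right, O5 is bonded to N6 alone, with a formal plus charge on N6 and a formal minus charge on O5. O1 stays on C2, and O1-C2 rises to a double bond, which gives a ketone with the same two groups on C2.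

The saddle point and the minima on both sides were optimised at B3LYP-D3(BJ)/def2-SVP, and every other level in these notes is a single point on those geometries. Open questions for later me: how high is the barrier at the level that found the saddle point? What do the other levels give for that same saddle point? What reaction energy goes with each of them? How large is each shift against the geometry's own level?

Convention for these notes: unless something else is named, an energy here is an electronic energy at B3LYP-D3(BJ)/def2-SVP in the gas phase and a barrier is counted from the separated molecules. The saddle point as optimised comes with a 7.8 kcal/mol barrier at B3LYP-D3(BJ)/def2-SVP in the gas phase, in electronic energy, above the separated molecules.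

Now the single points, in the order of their names. Opening the series, the calculation has a 13.3 kcal/mol barrier at B3LYP/6-31G(d)//B3LYP-D3(BJ)/def2-SVP in the gas phase, in electronic energy, above the separated molecules. The second entry is an 11.1 kcal/mol barrier at B3LYP-D3(BJ)/def2-TZVP//B3LYP-D3(BJ)/def2-SVP in the gas phase, in electronic energy, above the separated molecules. The third entry is a 20.3 kcal/mol barrier at M06-2X/6-31G(d)//B3LYP-D3(BJ)/def2-SVP in the gas phase, in electronic energy, above the separated molecules. The fourth entry is a 23.0 kcal/mol barrier at M06-2X/def2-TZVP//B3LYP-D3(BJ)/def2-SVP in the gas phase, in electronic energy, above the separated molecules. Closing the series stands a 16.9 kcal/mol barrier at ωB97X-D/def2-SVP//B3LYP-D3(BJ)/def2-SVP in the gas phase, in electronic energy, above the separated molecules.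

Now the two product molecules against the two reactant molecules. The geometry's own level gives a reaction energy of -30.9 kcal/mol at B3LYP-D3(BJ)/def2-SVP in the gas phase, in electronic energy, between the separate, relaxed molecules of the two sides. The opening entry of the series gives a reaction energy of -26.4 kcal/mol at B3LYP/6-31G(d)//B3LYP-D3(BJ)/def2-SVP in the gas phase, in electronic energy, between the separate, relaxed molecules of the two sides. The second entry is a reaction energy of -30.2 kcal/mol at B3LYP-D3(BJ)/def2-TZVP//B3LYP-D3(BJ)/def2-SVP in the gas phase, in electronic energy, between the separate, relaxed molecules of the two sides. The third entry is a reaction energy of -21.0 kcal/mol at M06-2X/6-31G(d)//B3LYP-D3(BJ)/def2-SVP in the gas phase, in electronic energy, between the separate, relaxed molecules of the two sides. The fourth entry is a reaction energy of -23.7 kcal/mol at M06-2X/def2-TZVP//B3LYP-D3(BJ)/def2-SVP in the gas phase, in electronic energy, between the separate, relaxed molecules of the two sides. Closing the series stands a reaction energy of -28.1 kcal/mol at ωB97X-D/def2-SVP//B3LYP-D3(BJ)/def2-SVP in the gas phase, in electronic energy, between the separate, relaxed molecules of the two sides.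

Last come the shifts of the barrier against the level of the geometry, in the same order of levels. Opening entry: in electronic energy in the gas phase, the change from B3LYP-D3(BJ)/def2-SVP to B3LYP/6-31G(d)//B3LYP-D3(BJ)/def2-SVP raises the barrier, counted from the separated molecules, by 5.5 kcal/mol. Second entry: in electronic energy in the gas phase, the change from B3LYP-D3(BJ)/def2-SVP to B3LYP-D3(BJ)/def2-TZVP//B3LYP-D3(BJ)/def2-SVP raises the barrier, counted from the separated molecules, by 3.3 kcal/mol. Third entry: in electronic energy in the gas phase, the change from B3LYP-D3(BJ)/def2-SVP to M06-2X/6-31G(d)//B3LYP-D3(BJ)/def2-SVP raises the barrier, counted from the separated molecules, by 12.5 kcal/mol. Fourth entry: in electronic energy in the gas phase, the change from B3LYP-D3(BJ)/def2-SVP to M06-2X/def2-TZVP//B3LYP-D3(BJ)/def2-SVP raises the barrier, counted from the separated molecules, by 15.2 kcal/mol. Closing entry: in electronic energy in the gas phase, the change from B3LYP-D3(BJ)/def2-SVP to ωB97X-D/def2-SVP//B3LYP-D3(BJ)/def2-SVP raises the barrier, counted from the separated molecules, by 9.1 kcal/mol. Outside that comparison, ωB97M-V/def2-TZVP, which benchmarks usually find more accurate, gives this step a barrier of 19.6 kcal/mol and a reaction energy of -23.6 kcal/mol on the same geometries.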